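The question is how high the barrier of the step `FC(F)(F)O[C:4](=[CH2:1])[CH2:2][CH2:7][C:6](OC(F)(F)F)=[CH2:3]>>FC(F)(F)O[C:4]([CH2:1][CH2:3][C:6](OC(F)(F)F)=[CH2:7])=[CH2:2]` stands, how long its forming and breaking bonds are at the transition state, and where that transition state lies along the path.

The forecaster saw the structures, the bonds that change, the level, the medium and the question, and it saw no number of the calculation. The step drawn here, read from left to right, is a Cope rearrangement. The molecules on the two sides of this step are the same, though atoms have changed places: the step is degenerate. In the drawing, C1 and C3 are the methylene ends, C4 and C6 each carry a trifluoromethoxy group, and C2 and C7 are joined by the single bond in the middle of the chain. C1-C3 forms and C2-C7 breaks in this step. C1-C4 and C6-C3 drop to single bonds, while C4-C2 and C7-C6 rise to double bonds. The reacting atoms form a ring of six atoms at the transition state, and its shape is the boat.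

The forecaster reasoned that the transition state should be central, because the two sides were the same compound. It reasoned that the forming and breaking bonds should be equal in length by symmetry. The forecaster argued that oxygen on C4 and C6 should tighten the transition state. It expected shorter partial bonds and a reduced barrier from that oxygen. The forecaster judged the trifluoromethoxy group a weaker donor than an alkoxy group, since the trifluoromethyl group should drain the oxygen lone pairs. It expected only a weakened form of this effect. The forecaster thought the boat path should cost more than the chair path. It reasoned from the barrier of the unsubstituted boat, minus a correction for the oxygen substitution, toward its figure. Its two partial bonds were expected to be shorter than those of the unsubstituted boat.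

Energies need a convention here: unless something else is named, barriers are counted from the reactant at its lowest located minimum and given in electronic energy, in the gas phase, at ωB97M-V/def2-TZVP//B3LYP-D3(BJ)/def2-SVP. Between the two ends the calculation places a 0.0 kcal/mol reaction energy in electronic energy between the reactant and the product, each at its lowest located minimum at ωB97M-V/def2-TZVP//B3LYP-D3(BJ)/def2-SVP in the gas phase. For the medium, at B3LYP-D3(BJ)/def2-SVP, in electronic energy, the SMD (solvation model based on density) continuum model of toluene in place of the gas phase moves the barrier, counted from the reactant at its lowest located minimum, by 0.1 kcal/mol: the two values count as about the same. For a second medium, at B3LYP-D3(BJ)/def2-SVP, in electronic energy, the SMD (solvation model based on density) continuum model of acetonitrile in place of the gas phase moves the barrier, counted from the reactant at its lowest located minimum, by 0.8 kcal/mol: the two values count as about the same. As for the height of the barrier, with the saddle point and the minima on both sides kept as optimised at B3LYP-D3(BJ)/def2-SVP, the barrier in electronic energy above the reactant at its lowest located minimum in the gas phase comes to 40.1 kcal/mol at B3LYP-D3(BJ)/def2-SVP, 42.2 kcal/mol at B3LYP/6-31G(d), 44.7 kcal/mol at M06-2X/def2-TZVP, 42.5 kcal/mol at PBE0-D3(BJ)/def2-SVP and 46.3 kcal/mol at ωB97M-V/def2-TZVP. The blind forecast of 37.0 kcal/mol for the barrier in electronic energy above the reactant at its lowest located minimum at ωB97M-V/def2-TZVP//B3LYP-D3(BJ)/def2-SVP in the gas phase was 9.3 kcal/mol too low.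

The optimised transition state has a single imaginary frequency of 517i cm-1. For the forming bond, the path has C1-C3 measuring 1.55 Å at the product end of the path and C1-C3 measuring 2.13 Å at the transition state. The forecast of 1.90 Å for C1-C3 was 0.23 Å too short. For the breaking bond, the path has C2-C7 measuring 1.55 Å at the reactant end of the path and C2-C7 measuring 2.13 Å at the transition state. The forecast of 1.90 Å for C2-C7 was 0.23 Å too short.

The remaining question is where the transition state lies, and it needs one definition: charges are IAO charges and bond orders are Wiberg bond orders in the IAO basis, at B3LYP-D3(BJ)/def2-SVP. The ring there has C1-C3 with a bond order of 0.45 at the transition state and C2-C7 with a bond order of 0.45. Around C4 it has C1-C4 with a bond order of 1.42 and C4-C2 with a bond order of 1.41. Around C6 it has C6-C3 with a bond order of 1.41 and C7-C6 with a bond order of 1.42. C1-C3 has made 46% of its change in bond order. C2-C7 has made 55% of its change in bond order. The two forming and breaking bonds have made 50% of their change in bond order on average, with a synchronicity of 0.91 at the transition state. Of the stretching of the two forming and breaking bonds in the imaginary mode, C1-C3 makes up 50%. Along the path the bonds change in one stage. The blind forecast that the transition state would be central holds: this is a central transition state.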